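`FC(F)[C:3]#[N+:1][S-:5].C/[CH:4]=[N:9]/C`

On C3 of `FC(F)[C:3]#[N+:1][S-:5]` sits a difluoromethyl group: one carbon bearing two fluorines and a hydrogen, attached directly to the carbon that will take a new bond. Next to C3 stands N1, and N1 carries S5, so the reacting chain runs C3, N1, S5, with a positive formal charge drawn on N1 and a negative one on S5. The other partner, `C/[CH:4]=[N:9]/C`, is the same in every member: C4 bears a methyl group and a hydrogen, N9 bears a methyl group, and a double bond joins the two.

What do these atoms do? The reaction as drawn for the difluoromethyl member is `FC(F)[C:3]#[N+:1][S-:5].C/[CH:4]=[N:9]/C>>C[C@@H:4]1[S:5][N:1]=[C:3](C(F)F)[N:9]1C`. Two bonds form: C3-N9 forms and S5-C4 forms, in the same step. N9-C4 drops to a single bond. C3-N1, drawn triple in the reactant, is drawn double in the product. The product, `C[C@@H]1SN=C(C(F)F)N1C`, is a five-membered ring with one sulfur, two nitrogens and two carbons, and the formal charges of the reactant are gone from its drawing.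

All four members make these same changes, and the one thing that differs is the group on C3. In the hydrogen member, `[CH:3]#[N+:1][S-:5]`, C3 carries a bare hydrogen. In the cyanomethyl member, `N#CC[C:3]#[N+:1][S-:5]`, C3 carries a methylene end with a cyano group on it. In the methyl member, `C[C:3]#[N+:1][S-:5]`, C3 carries a carbon with three hydrogens. The atom bound to C3 sorts the members into two sets as drawn: hydrogen in one member, carbon in the other three. Within those three, the carbon on C3 bears fluorines in one, a cyano group in another and hydrogens alone in the third. The varied group stands directly on one of the two atoms that take a new bond, and at the other end of the chain from S5. None of the bonds inside the group changes as drawn.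

That is as much as the drawings can tell. They carry no energy and no distance at the saddle point, and a careful reader has to ask for each of these in turn. Does the group on C3 alter the barrier at all, and by how much? If it does, which other quantity changes along with it from member to member? And what has to be measured at the saddle point to find out? Each of these questions needs a number from the calculation.

Energies are given in electronic energy at ωB97M-V/def2-TZVP//B3LYP-D3(BJ)/def2-SVP in the gas phase, unless something else is named, and a barrier is counted from the separated molecules.

How high, then, are the four barriers? The calculation lines the members up in rising order of the barrier in electronic energy above the separated molecules at ωB97M-V/def2-TZVP//B3LYP-D3(BJ)/def2-SVP in the gas phase: the cyanomethyl member, -1.0 kcal/mol, and the difluoromethyl member, -0.4 kcal/mol, about the same; the methyl member, 3.3 kcal/mol, and the hydrogen member, 3.7 kcal/mol, about the same. The series spans a range of 4.7 kcal/mol between the lowest and the highest value of the barrier in electronic energy above the separated molecules at ωB97M-V/def2-TZVP//B3LYP-D3(BJ)/def2-SVP in the gas phase in the series.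

A barrier taken alone leaves open what else moves from member to member, so the other quantities have to be taken one at a time. The relaxed molecules on the two sides of the step come next, as they need no saddle point at all. For these end points the calculation lists the members in rising order of the reaction energy in electronic energy between the separate, relaxed molecules of the two sides at ωB97M-V/def2-TZVP//B3LYP-D3(BJ)/def2-SVP in the gas phase: the difluoromethyl member, -55.5 kcal/mol; the cyanomethyl member, -54.4 kcal/mol; the hydrogen member, -49.0 kcal/mol; the methyl member, -45.8 kcal/mol.

Does the reaction energy go along with the barrier here?

Among the four members, in every pair that differs in both, the lower barrier in electronic energy above the separated molecules at ωB97M-V/def2-TZVP//B3LYP-D3(BJ)/def2-SVP in the gas phase goes with the lower reaction energy between the separate, relaxed molecules of the two sides.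

Next comes the saddle point itself. Bond orders are Wiberg bond orders in the IAO basis, at B3LYP-D3(BJ)/def2-SVP. How far have the new bonds come when the system stands there? In the calculation, the transition state is early in all four members. What figure stands behind that statement? On average the two forming bonds stand at 20% of their change in bond order at the transition state of the difluoromethyl member, and on average the two forming bonds stand at 20% of their change in bond order at the transition state of the hydrogen member. Likewise, on average the two forming bonds stand at 21% of their change in bond order at the transition state of the cyanomethyl member, and on average the two forming bonds stand at 23% of their change in bond order at the transition state of the methyl member.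

An average over two bonds leaves the separate bonds unseen, and a careful reader asks about each on its own. Take the contact that reaches C3, the atom bearing the varied group. The optimised structures have a C3-N9 distance of 2.04 Å at the transition state of the difluoromethyl member and a C3-N9 distance of 2.05 Å at the transition state of the hydrogen member. The remaining two saddle points have a C3-N9 distance of 2.02 Å at the transition state of the cyanomethyl member and a C3-N9 distance of 2.05 Å at the transition state of the methyl member.

How evenly do the two forming bonds change in each member? In rising order of the synchronicity at the transition state: the cyanomethyl member, 0.64, and the difluoromethyl member, 0.66, and the hydrogen member, 0.69, about the same; the methyl member, 0.81.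

There remains the other contact, S5-C4, which joins the far atom of the chain to the partner's carbon. Across the series, in rising order of the length of S5-C4 at the transition state: the methyl member, 2.89 Å; the hydrogen member, 3.05 Å; the cyanomethyl member, 3.10 Å, and the difluoromethyl member, 3.10 Å, about the same.

Does the S5-C4 distance at the transition state go along with the barrier here?

Among the four members, in every pair that differs in both, the lower barrier in electronic energy above the separated molecules at ωB97M-V/def2-TZVP//B3LYP-D3(BJ)/def2-SVP in the gas phase goes with the longer S5-C4 distance at the transition state.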